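A methyl group sits on each carbon of the triple bond in `C[C:9]#[C:7]C`, on C9 and on C7 alike. In `COCO[BH:3]OCOC` the boron atom B3 carries the hydrogen H3 and two oxygen atoms, and each oxygen starts a methoxymethoxy chain. The step as drawn is `C[C:9]#[C:7]C.COCO[BH:3]OCOC>>COCO[B:3](OCOC)/[C:9](C)=[CH:7]/C`.

As drawn, from left to right, this step is a hydroboration of an alkyne by a free monomeric borane, boron and hydrogen adding to one side over four centres.

Two bonds form, C9-B3 and C7-H3, and B3-H3 breaks. In the product C9-C7 is drawn as a double bond. How high is the saddle point between the two ends of this step? Is that height one number, or does it depend on what is counted and from where?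

A first value needs a convention. Here the level is ωB97M-V/def2-TZVP//B3LYP-D3(BJ)/def2-SVP in the gas phase, energies are told in electronic energy and a barrier is measured from the separated molecules, save where something else is named. On that footing the calculation gives a barrier of 25.3 kcal/mol at ωB97M-V/def2-TZVP//B3LYP-D3(BJ)/def2-SVP in the gas phase, in electronic energy, above the separated molecules.

Does that value stay put once the nuclei vibrate? With zero-point energy in the count, the step has a barrier of 25.8 kcal/mol at ωB97M-V/def2-TZVP//B3LYP-D3(BJ)/def2-SVP in the gas phase, in electronic energy with zero-point energy, above the separated molecules.

What about the thermal terms? Enthalpy takes the next place, and the step shows a barrier of 25.1 kcal/mol at ωB97M-V/def2-TZVP//B3LYP-D3(BJ)/def2-SVP in the gas phase, in enthalpy, above the separated molecules.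

What does free energy make of the same saddle point? It stands at a barrier of 38.4 kcal/mol at ωB97M-V/def2-TZVP//B3LYP-D3(BJ)/def2-SVP in the gas phase, in free energy (harmonic, 1 atm), above the separated molecules. The barrier, counted from the separated molecules, rises by 13.1 kcal/mol when free energy (harmonic, 1 atm) takes the place of electronic energy at B3LYP-D3(BJ)/def2-SVP in the gas phase.

Low vibrational modes can be treated another way. That treatment gives a barrier of 38.5 kcal/mol at ωB97M-V/def2-TZVP//B3LYP-D3(BJ)/def2-SVP in the gas phase, in free energy (low modes after Grimme, 1 atm), above the separated molecules.

The standard state of a free energy is the reference concentration at which each species is taken, given as a molarity in place of a gas pressure. With that reference, the harmonic treatment gives a barrier of 36.5 kcal/mol at ωB97M-V/def2-TZVP//B3LYP-D3(BJ)/def2-SVP in the gas phase, in free energy (harmonic, 1 M), above the separated molecules. The treatment of low modes then gives a barrier of 36.6 kcal/mol at ωB97M-V/def2-TZVP//B3LYP-D3(BJ)/def2-SVP in the gas phase, in free energy (low modes after Grimme, 1 M), above the separated molecules.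

From which point is the climb counted? Every value so far starts from the separated molecules. The two molecules also form a complex, and that minimum at the reactant end of the path offers a second zero. From this second zero the step shows a barrier of 30.8 kcal/mol at ωB97M-V/def2-TZVP//B3LYP-D3(BJ)/def2-SVP in the gas phase, in electronic energy, above the complex of the two partners. The step also shows a barrier of 32.3 kcal/mol at ωB97M-V/def2-TZVP//B3LYP-D3(BJ)/def2-SVP in the gas phase, in free energy (harmonic, 1 atm), above the complex of the two partners.

How far apart do the two zeros lie? Counted from the complex of the two partners the barrier in electronic energy at B3LYP-D3(BJ)/def2-SVP in the gas phase is 8.0 kcal/mol higher than counted from the separated molecules. Keep basis-set superposition in mind: with a double-zeta basis, partners that sit close use each other's basis functions, so the complex and the saddle point both come out a few kcal/mol too low relative to the separated molecules.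

Where does the step lead? The path ends with a reaction energy of -32.4 kcal/mol at B3LYP-D3(BJ)/def2-SVP in the gas phase, in electronic energy, between the minima at the two ends of the path. The step has a reaction energy of -32.1 kcal/mol at ωB97M-V/def2-TZVP//B3LYP-D3(BJ)/def2-SVP in the gas phase, in electronic energy, between the minima at the two ends of the path.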